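I begin with the drawing: `N([C@@H](CCSC[C@H]1O[C@@H]([C@@H:8](O)[C@@H:3]1[O:7][C:5](=[O:9])C)n1ccc2c(ncnc21)N)C(=O)O)C(=O)C(F)(F)F>>[O:7]=[C:5]([OH:9])C.c12n([C@H]3O[C@H](CSCC[C@@H](C(=O)O)NC(=O)C(F)(F)F)[CH:3]=[C:8]3O)ccc1c(ncn2)N`. C3 carries the acetate through O7. O7 is bonded to C5, and C5 carries the carbonyl oxygen O9 and a methyl group. C8 is bonded to C3, and it carries a hydroxyl group and H8. The ring of the reactant has five members, four carbons and one oxygen. On the far side of C8, the ring carbon holds a fused ring system with an amino group, bonded through nitrogen. On the far side of C3, the ring carbon holds a methylene group, and that group is bonded to sulfur.

The drawing shows a loss of acetic acid from an acetate.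

Now I list the changes. O9-H8 forms. O7-C3 breaks. C8-H8 breaks. C5-O9 becomes single. C5-O7 becomes double. C3-C8 rises to a double bond. One acetate unit therefore touches both ring carbons, and I have three questions. How long are the breaking bonds at the saddle point? How firmly is H8 bonded to each of its two partners there? How high does the barrier lie?

I fix my reference lengths. In the calculation, the two breaking bonds show O7-C3 of length 1.44 Å at the path's reactant end and C8-H8 at 1.09 Å at the start of the path. The computed product has an O9-H8 distance of 0.98 Å at the product end.

Now the saddle point. Its computed structure shows lengths of 1.27 Å for O9-H8 and 1.96 Å for O7-C3 and 1.35 Å for C8-H8 at the saddle.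

I want a second measure for each bond: GFN2-xTB provided the Wiberg bond orders. What does H8 share with its two partners? The calculation puts an O9-H8 bond order of 0.41 at the saddle, beside a C8-H8 bond order of 0.40. And the bond to the leaving oxygen? Here I find an O7-C3 bond order of 0.34. What about the bonds around C5 and the bond between the two ring carbons? The same structure has a C5-O9 bond order of 1.41, a C5-O7 bond order of 1.47 and a C3-C8 bond order of 1.33.

Now I turn to energies: gas-phase electronic energy is meant, measured from the reactant-side minimum.

Behind the energies and coordinates stands OrbMol v2 (a neural network potential). The potential imitates ωB97M-V/def2-TZVPD. A small network trained on related steps at the potential's target DFT level corrected each electronic energy.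

How high is it? The computed step has an activation barrier of 52.2 kcal/mol. The barrier rests on a single initial conformer.

Where does the step finish? For the balance, I get an energy change of 9.1 kcal/mol between the minima at either end, the products staying together as one complex. Zero-point energy is not part of the electronic energies, while a hydrogen moves in this step.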